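Bonds to settle in `C[C:8]1(C)[CH:3]=[CH:4][C:9](c2ccccc2F)=[CH:7][S:1]1>>C[C:8](C)=[CH:3]/[CH:4]=[C:9](/c1ccccc1F)[CH:7]=[S:1]`: S1-C8 breaks and the ring opens, and no new connection between two atoms has to be made. Everything else in this step is a reshuffling of bond orders along the same chain of atoms.

The reactant is a six-membered ring of one sulfur and five carbons. S1 has two carbon neighbours, C7 and C8. C8 is the saturated ring carbon and carries two methyl groups. In the ring as drawn, C3-C4 and C9-C7 are the double bonds, with C4-C9 as the single bond between them. C3, C4 and C7 each carry one hydrogen. C9 carries the aryl group, a phenyl ring with a fluorine on the carbon next to the point of attachment.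

Now the double bonds: C8-C3, C4-C9 and S1-C7 each rise to a double bond, and C3-C4 and C9-C7 each drop to a single bond. What is new in the product is the open chain with its two ends: C8 now bears its two methyl groups as the end of a carbon-carbon double bond, and S1 is a terminal sulfur whose one neighbour is C7, joined by a double bond.

For this reaction's class there is a card (the numbers of one class's reactions, counted together), made from 37 reactions that we computed ourselves; as drawn, each is a six-electron ring opening of a 2H-thiopyran, in which the bond from sulfur to the saturated ring carbon breaks, to an open-chain thiocarbonyl compound with a cis middle double bond; these reactions all start from 2,2-dimethyl-2H-thiopyran, a 2,2-dimethyl-2H-thiopyran with one further group at position 3, 4, 5 or 6, or a 2H-thiopyran whose only group stands at position 6. The setting: electronic energy, ωB97M-V/def2-TZVP//B3LYP-D3(BJ)/def2-SVP, the gas phase; a barrier is measured from the minimum at the reactant end of the path. The card's median barrier is 31.6 kcal/mol, and eight of ten of its barriers lie between 30.2 kcal/mol and 32.4 kcal/mol. On its own members, one left out at a time, the card's estimate errs by 1.2 kcal/mol on the mean and stays within two kcal/mol for 89% of them. Without this reaction in the count the card's median, its estimate, is 31.5 kcal/mol. Computed, this reaction's barrier comes to 32.0 kcal/mol. Among the card's barriers this one lies inside the span that holds eight of ten. 0.5 kcal/mol too low: so the estimate came out, a miss smaller than the card's mean error of 1.2 kcal/mol. At the saddle point, the card has S1-C8 between 2.61 Å and 2.70 Å in eight of ten reactions and estimates 2.65 Å; calculated: 2.68 Å.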